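Which groups stand beside the atoms that react? The step as drawn is `Clc1cccc(/[CH:8]=[CH:1]/[CH2:9][O:2][C:4](C(Cl)(Cl)Cl)=[NH:3])c1>>Clc1cccc([C@H:8]([NH:3][C:4](C(Cl)(Cl)Cl)=[O:2])[CH:1]=[CH2:9])c1`. C8 bears a meta-chlorophenyl ring and is double-bonded to C1. C1 is bonded to the methylene carbon C9, which holds O2. O2 is bonded to C4, and C4 carries a trichloromethyl group and a double bond to N3, which has one hydrogen.

What must change? N3-C8 forms and O2-C9 breaks. C1-C8 drops to a single bond and C9-C1 rises to a double bond, while C4-O2 rises to a double bond and N3-C4 drops to a single bond. The step drawn here, read from left to right, is a [3,3]-sigmatropic rearrangement of an allylic imidate to an amide (the Overman type). At the transition state the reacting atoms form a ring of six atoms, in a chair.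

What could be said of the height before any calculation? The forecaster pictured a concerted and thermally allowed step. The forecaster thought that the trichloromethyl group would make the nitrogen a weaker donor and also weaken the carbon-oxygen bond being broken. It reasoned that the aryl ring on C8 would stabilise partial positive character there.

And the balance of the step? The forecaster reasoned that the amide would lie below the imidate because its carbonyl bond would be stronger. It expected a cost against this, since the conjugation of the alkene with the aryl ring would be lost. It still expected the step to run downhill.

What has to be settled before a figure means anything? The scale has to be named. Unless something else is named, an energy here is an electronic energy at ωB97M-V/def2-TZVP on geometries from B3LYP-D3(BJ)/def2-SVP in the gas phase, and a barrier is counted from the reactant at its lowest located minimum.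

How high, then, is the saddle point? The step has a 35.2 kcal/mol barrier in electronic energy above the reactant at its lowest located minimum at ωB97M-V/def2-TZVP//B3LYP-D3(BJ)/def2-SVP in the gas phase. The blind forecast of 27.0 kcal/mol for the barrier in electronic energy above the reactant at its lowest located minimum at ωB97M-V/def2-TZVP//B3LYP-D3(BJ)/def2-SVP in the gas phase was 8.2 kcal/mol too low.

Is one figure enough? The same saddle point can be quoted at other levels. Keeping the structures of the saddle point and of the minima on both sides as B3LYP-D3(BJ)/def2-SVP gave them, the barrier in electronic energy above the reactant at its lowest located minimum in the gas phase is 29.7 kcal/mol at B3LYP-D3(BJ)/def2-SVP, 36.8 kcal/mol at M06-2X/6-311+G(d,p), 38.3 kcal/mol at M06-2X/6-31G(d), 38.1 kcal/mol at M06-2X/def2-TZVP and 35.2 kcal/mol at ωB97M-V/def2-TZVP.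

How far does each of these move the barrier from the level that made the geometries? Taken one by one, set against B3LYP-D3(BJ)/def2-SVP, M06-2X/6-311+G(d,p)//B3LYP-D3(BJ)/def2-SVP raises the barrier, counted from the reactant at its lowest located minimum, by 7.1 kcal/mol, both in electronic energy in the gas phase. Next, set against B3LYP-D3(BJ)/def2-SVP, M06-2X/6-31G(d)//B3LYP-D3(BJ)/def2-SVP raises the barrier, counted from the reactant at its lowest located minimum, by 8.6 kcal/mol, both in electronic energy in the gas phase. Then, set against B3LYP-D3(BJ)/def2-SVP, M06-2X/def2-TZVP//B3LYP-D3(BJ)/def2-SVP raises the barrier, counted from the reactant at its lowest located minimum, by 8.4 kcal/mol, both in electronic energy in the gas phase.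

Where does the step end? The calculation finds a reaction energy in electronic energy between the minima at the two ends of the path at ωB97M-V/def2-TZVP//B3LYP-D3(BJ)/def2-SVP in the gas phase that comes to -12.9 kcal/mol. Beside it stands a reaction energy in electronic energy between the minima at the two ends of the path at B3LYP-D3(BJ)/def2-SVP in the gas phase that comes to -13.2 kcal/mol. A third figure is a reaction energy in electronic energy between the separate, relaxed molecules of the two sides at ωB97M-V/def2-TZVP//B3LYP-D3(BJ)/def2-SVP in the gas phase that comes to -14.7 kcal/mol. The blind forecast of -17.0 kcal/mol for the reaction energy in electronic energy between the separate, relaxed molecules of the two sides at ωB97M-V/def2-TZVP//B3LYP-D3(BJ)/def2-SVP in the gas phase was 2.3 kcal/mol too low.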